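What the forecaster could see was the reactant `[H]/N=[C:7](/[CH3:5])[CH2:3][N:1]=O`, the two products `N=[C:7]=[CH2:3]` and `O=[N:1][CH3:5]`, and the list of bonds that change. What stayed hidden was every computed quantity: energies, distances, bond orders, charges. The drawn structures alone fix the bookkeeping. The methyl carbon C5 sits on the imine carbon C7, which also carries the methylene carbon C3, and C3 in turn carries the nitroso nitrogen N1. In the step, C5-N1 forms, C5-C7 breaks and C3-N1 breaks. The reacting atoms C5, C7, C3 and N1 make up a ring of four atoms at the transition state. One fragment keeps C7 and C3, the other keeps N1 with its new methyl group.

From this the forecaster reasoned toward a barrier. It pictured the migrating methyl carbon as bonded in part to both its old and its new partner. The forecaster argued that an alkyl shift across so small a cyclic array should be orbitally disfavoured, and that the migrating carbon would have no lone pair to help it. The climb was therefore expected to exceed that of a hydrogen transfer of like topology. The forecaster judged that the products would offer no strong driving force, so it expected no help for the barrier from that side.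

On geometry, the forecaster assumed that the methyl carbon would stand roughly equidistant from C7 and N1, with both contacts stretched. It reasoned that the nitrogen end should lag as the acceptor, so that C5-N1 would be slightly the longer of the two. With comparable progress expected in the breaking and forming bonds, the forecaster concluded that the saddle point should lie centrally on the path.

The geometry comes first. For the new bond to nitrogen, the optimised saddle point has C5-N1 measuring 1.99 Å at the transition state, on its way to C5-N1 measuring 1.47 Å at the product end of the path. The blind forecast of 2.15 Å for C5-N1 at the transition state was 0.16 Å too long. The bond that releases the methyl group starts as C5-C7 measuring 1.50 Å at the reactant end of the path, and the calculation finds C5-C7 measuring 2.24 Å at the transition state. For this second distance, the forecast of 2.10 Å for C5-C7 was 0.14 Å too short, which counts as a hit. The guess that C5-N1 would be slightly longer than C5-C7, however, did not hold. For the remaining breaking bond, the computed structures show C3-N1 measuring 1.49 Å at the reactant end of the path and C3-N1 measuring 1.73 Å at the transition state.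

How far each bond has come is a question of bond orders, and here charges are IAO charges and bond orders are Wiberg bond orders in the IAO basis, at B3LYP-D3(BJ)/def2-SVP. By that count C5-C7 has made 70% of its change in bond order at the transition state, while C5-N1 has made 48% of its change in bond order. For the bond between the methylene carbon and the nitroso nitrogen, C3-N1 has made 31% of its change in bond order. Progress in these bonds is thus less even than the forecaster expected. The link that stays within the ketenimine fragment appears as C3-C7 with a bond order of 1.21. In sequence, along the path C3-N1 lags behind C5-C7, and along the path the bonds change in one stage. On average the three forming and breaking bonds stand at 50% of their change in bond order at the transition state. Regarding the place of the saddle point on the path, the blind forecast that the transition state would be central holds: the saddle point is central.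

The charges on the migrating carbon can be set side by side: the analysis assigns -0.41 e on C5 at the reactant end of the path and -0.43 e on C5 at the transition state.

The energies remain. Throughout what follows, energies are given in electronic energy at ωB97M-V/def2-TZVP//B3LYP-D3(BJ)/def2-SVP in the gas phase, unless something else is named, and a barrier is counted from the minimum at the reactant end of the path. Between reactant and the pair of products lies a reaction energy of 27.4 kcal/mol in electronic energy between the minima at the two ends of the path at ωB97M-V/def2-TZVP//B3LYP-D3(BJ)/def2-SVP in the gas phase. The methyl transfer itself has a barrier in electronic energy above the minimum at the reactant end of the path at ωB97M-V/def2-TZVP//B3LYP-D3(BJ)/def2-SVP in the gas phase that comes to 85.2 kcal/mol. The blind forecast of 58.0 kcal/mol for the barrier in electronic energy above the minimum at the reactant end of the path at ωB97M-V/def2-TZVP//B3LYP-D3(BJ)/def2-SVP in the gas phase was 27.2 kcal/mol too low.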